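I look at the drawn ring first: `CO[C:2]1=[CH:7][C@@H:8](c2ccccc2)[O:3][C:5](=O)[CH2:9]1`. It has six ring atoms: C2, C7, C8, O3, C5 and C9. A methoxy group sits on C2, and C2 carries a double bond to C7. C8 bears a phenyl group and one hydrogen, and it is joined to the ring oxygen O3. C5 is the carbonyl carbon, bonded to O3 and to the methylene carbon C9. C9 closes the ring back to C2. Now the other drawing: `CO[C:2]1=[CH:7][C@H:8](c2ccccc2)[O:3][C:5](=O)[CH2:9]1`. It has the same atoms and the same groups. Only the handedness at C8 differs. The drawings are mirror images, and the hand is arbitrary: either enantiomer can take either of the paths below.

Next I write out what must happen. The two reactions as drawn are `CO[C:2]1=[CH:7][C@@H:8](c2ccccc2)[O:3][C:5](=O)[CH2:9]1>>CO[C:2](/[CH:7]=[CH:8]\c1ccccc1)=[CH2:9].O=[C:5]=[O:3]` and `CO[C:2]1=[CH:7][C@H:8](c2ccccc2)[O:3][C:5](=O)[CH2:9]1>>CO[C:2](/[CH:7]=[CH:8]/c1ccccc1)=[CH2:9].O=[C:5]=[O:3]`. In both, C9-C5 breaks and C8-O3 breaks. Carbon dioxide leaves, built from C5, O3 and the carbonyl oxygen. O3-C5 rises to a double bond. C9-C2 rises to a double bond, and C7-C8 rises to a double bond. C2-C7 drops to a single bond. What remains is a diene with the methoxy group on C2 and the phenyl group on C8. The bonds are the same on both sides of the fork. The two paths go by the geometry of the new C7-C8 double bond: one is the Z-alkene path, the other the E-alkene path.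

What should the structures alone tell me? The forecaster pictured the phenyl group on C8 folded over the ring on the Z-alkene path. The forecaster pictured the same group pointing away from the ring on the E-alkene path. The forecaster reasoned that the folded phenyl would press against the hydrogens on C9 and into the space the leaving fragment needs. It reasoned that this trouble would grow as C7-C8 gained double-bond character. The forecaster thought that the extended phenyl would suffer none of this and would conjugate freely with the new double bond. The forecaster argued that the methoxy group on C2 would help both transition states equally. The forecaster expected that the E-alkene path would have the lower barrier, and it guessed a definite size for the gap.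

For the energies, the level is ωB97M-V/def2-TZVP//B3LYP-D3(BJ)/def2-SVP in the gas phase and the energies are given in electronic energy, unless something else is named; a barrier is counted from the reactant at its lowest located minimum. The blind forecast that the E-alkene path would have the lower barrier holds: the barrier in electronic energy above the reactant at its lowest located minimum at ωB97M-V/def2-TZVP//B3LYP-D3(BJ)/def2-SVP in the gas phase on the E-alkene path, 31.6 kcal/mol, is lower than that on the Z-alkene path, 38.6 kcal/mol. On the size of that gap, the blind forecast of 3.0 kcal/mol for the gap by which the E-alkene path would lie below the other, both barriers taken in electronic energy above the reactant at its lowest located minimum at ωB97M-V/def2-TZVP//B3LYP-D3(BJ)/def2-SVP in the gas phase, came out 4.0 kcal/mol too small.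

Now I walk each path to its saddle point. I want to see how far the two breaking bonds have come there. By bond order is meant the Wiberg bond order in the IAO basis, by charge the IAO charge, at B3LYP-D3(BJ)/def2-SVP. I take the Z-alkene path. C8-O3 has made 76% of its change in bond order at the Z-alkene transition state, and C9-C5 has made 24% of its change in bond order. At the Z-alkene transition state, C8-O3 is further along than C9-C5. Now the E-alkene path, with the same two bonds. C8-O3 has made 69% of its change in bond order at the E-alkene transition state, and C9-C5 has made 19% of its change in bond order. At the E-alkene transition state, C9-C5 is less advanced than C8-O3. As for position along the path, the transition state is central in both paths.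

Time to commit. The E-alkene path is favoured over the Z-alkene path, of the paths computed. Side by side, the barrier in electronic energy above the reactant at its lowest located minimum at ωB97M-V/def2-TZVP//B3LYP-D3(BJ)/def2-SVP in the gas phase of the Z-alkene path lies 7.0 kcal/mol above that of the E-alkene path.

What separates the two saddle points? I return to C8-O3. The share of its change in bond order that C8-O3 has made at the Z-alkene transition state, 76%, is larger than that at the E-alkene transition state, 69%. Next I ask about the charges on the four atoms of the two breaking bonds. The two paths are about the same in the charge on C9, the charge on C8, the charge on O3 and the charge on C5, all at the transition state. Now the product side, with the molecules apart. The reaction energy in electronic energy between the separate, relaxed molecules of the two sides at ωB97M-V/def2-TZVP//B3LYP-D3(BJ)/def2-SVP in the gas phase on the Z-alkene path, 5.1 kcal/mol, is higher than that on the E-alkene path, -0.1 kcal/mol. One last look at the two barriers: the barrier in electronic energy above the reactant at its lowest located minimum at B3LYP-D3(BJ)/def2-SVP in the gas phase on the E-alkene path, 26.1 kcal/mol, is lower than that on the Z-alkene path, 32.2 kcal/mol.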